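Before any barrier is quoted, it pays to ask what is reacting. The diene `[CH2:9]=[CH:1]/[CH:4]=[CH:8]/C` carries a methyl group on C8, while its other end, C9, is a plain methylene. The alkene `[CH2:2]=[CH:3]C(=O)OCC#N` bears an ester group on C3, with a cyano group further out along the ester chain, and C2 is a methylene end. Two bonds form, C9-C3 and C8-C2, and a six-membered carbocycle results, `C[C@H:8]1[CH:4]=[CH:1][CH2:9][C@H:3](C(=O)OCC#N)[CH2:2]1`. C9-C1, C4-C8 and C3-C2 each drop to a single bond, and C1-C4 rises to a double bond. At the saddle point the reacting atoms form a ring of six, exo, with the diene s-cis.

How high is the barrier? That question needs a convention: unless something else is named, an energy here is an electronic energy at ωB97M-V/def2-TZVP on geometries from B3LYP-D3(BJ)/def2-SVP in the gas phase, and a barrier is counted from the separated molecules. Under that convention the saddle point has a 15.9 kcal/mol barrier in electronic energy above the separated molecules at ωB97M-V/def2-TZVP//B3LYP-D3(BJ)/def2-SVP in the gas phase.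

What does the vibrational ground state do to the count? With it included, the result is a 17.9 kcal/mol barrier in electronic energy with zero-point energy above the separated molecules at ωB97M-V/def2-TZVP//B3LYP-D3(BJ)/def2-SVP in the gas phase. And thermal energy? The thermal correction leads to a 17.0 kcal/mol barrier in enthalpy above the separated molecules at ωB97M-V/def2-TZVP//B3LYP-D3(BJ)/def2-SVP in the gas phase. What of the free energy? Here the computed value is a 31.2 kcal/mol barrier in free energy (harmonic, 1 atm) above the separated molecules at ωB97M-V/def2-TZVP//B3LYP-D3(BJ)/def2-SVP in the gas phase, and going from electronic energy to free energy (harmonic, 1 atm) at B3LYP-D3(BJ)/def2-SVP in the gas phase raises the barrier, counted from the separated molecules, by 15.3 kcal/mol.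

Are the softest vibrations to be trusted as harmonic? The treatment after Grimme places each vibration's entropy between that of a harmonic oscillator and that of a free rotor, nearer the rotor the softer the vibration is, while zero-point energy and enthalpy stay harmonic. Treated this way, the step has a 31.9 kcal/mol barrier in free energy (low modes after Grimme, 1 atm) above the separated molecules at ωB97M-V/def2-TZVP//B3LYP-D3(BJ)/def2-SVP in the gas phase. Which standard state is meant? For the other one the calculation finds a 30.0 kcal/mol barrier in free energy (low modes after Grimme, 1 M) above the separated molecules at ωB97M-V/def2-TZVP//B3LYP-D3(BJ)/def2-SVP in the gas phase.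

What remains is the level of theory: keeping the structures of the saddle point and of the minima on both sides as B3LYP-D3(BJ)/def2-SVP gave them, the barrier in electronic energy above the separated molecules in the gas phase is 9.4 kcal/mol at B3LYP-D3(BJ)/def2-SVP, 9.9 kcal/mol at PBE0-D3(BJ)/def2-TZVP, 15.3 kcal/mol at ωB97X-D/6-311+G(d,p), 16.7 kcal/mol at ωB97X-D/def2-TZVP and 15.9 kcal/mol at ωB97M-V/def2-TZVP. Against the geometry's own level, going from B3LYP-D3(BJ)/def2-SVP to PBE0-D3(BJ)/def2-TZVP//B3LYP-D3(BJ)/def2-SVP, in electronic energy in the gas phase, moves the barrier, counted from the separated molecules, by 0.5 kcal/mol, which counts as about the same. Next, going from B3LYP-D3(BJ)/def2-SVP to ωB97X-D/6-311+G(d,p)//B3LYP-D3(BJ)/def2-SVP, in electronic energy in the gas phase, raises the barrier, counted from the separated molecules, by 5.9 kcal/mol. Finally, going from B3LYP-D3(BJ)/def2-SVP to ωB97X-D/def2-TZVP//B3LYP-D3(BJ)/def2-SVP, in electronic energy in the gas phase, raises the barrier, counted from the separated molecules, by 7.2 kcal/mol.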